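`CC(C)[C:7]1=[CH:2][C@:4]2(C)[N:1]=[N:10][C@H:6]1[N:9]=[N:5]2`

The bridgehead C4 carries a methyl group, the bridgehead C6 carries a hydrogen, and C7, which is bonded to C6, carries an isopropyl group. The step is drawn as `CC(C)[C:7]1=[CH:2][C@:4]2(C)[N:1]=[N:10][C@H:6]1[N:9]=[N:5]2>>CC(C)[c:7]1[cH:6][n:10][n:1][c:4](C)[cH:2]1.[N:9]#[N:5]`. As drawn, from left to right, this step is a retro-Diels-Alder loss of dinitrogen from the bicyclic adduct of an azine and an alkyne. C4 is bonded to C2 and N1, and C6 is bonded to C7 and N10. Double bonds join C2 to C7 and N1 to N10. A third double bond joins N5 to N9, and these two nitrogen atoms form the bridge between C4 and C6. C4-N5 and N9-C6 are the two bonds that break, and N5 and N9 leave as dinitrogen. What remains is a six-membered ring.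

The forecaster reasoned that free dinitrogen and the new ring should be very stable products, so the driving force should be very large. It reasoned that the reactant already held two double bonds in that ring, so the barrier should be low. The forecaster concluded that the transition state should be early and should resemble the reactant. The forecaster argued that the methyl group on C4 should stabilise the partial charge or radical character of a stretching bond, so C4-N5 should lengthen ahead of N9-C6. The forecaster thought that the isopropyl group on C7 should offset this effect only in part. The forecaster expected both bonds to break in a single passage over one saddle, and it expected no intermediate.

The path can now be followed from the reactant end. In what follows, energies are given in electronic energy at B3LYP-D3(BJ)/def2-SVP in the gas phase, unless something else is named, and a barrier is counted from the minimum at the reactant end of the path. By bond order is meant the Wiberg bond order in the IAO basis, by charge the IAO charge.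

How many stages does the path have? The blind forecast that the path would run in one stage holds: the path runs in one stage. Where does the transition state lie? The transition state lies at 14% of the stretch of the path in which the bonds change. The blind forecast that the transition state would be early holds: judged by how far the bond changes have come at the transition state, 23% on average (under 40% early, over 60% late), the transition state is early; the per cent of the stretch says where it lies on the way, which is another measure. Attention goes to C4-N5 and N9-C6, where at 14% of the stretch of the path in which the bonds change the electronic energy at B3LYP-D3(BJ)/def2-SVP in the gas phase is 1.2 kcal/mol above the minimum at the reactant end of the path, with C4-N5 at 1.70 Å (bond order 0.69), N9-C6 at 1.68 Å (0.72). The climb comes out as a barrier in electronic energy above the minimum at the reactant end of the path at ωB97M-V/def2-TZVP//B3LYP-D3(BJ)/def2-SVP in the gas phase that comes to 2.2 kcal/mol. Beside it stands a barrier in electronic energy above the minimum at the reactant end of the path at B3LYP-D3(BJ)/def2-SVP in the gas phase that comes to 1.2 kcal/mol. The blind forecast of 15.0 kcal/mol for the barrier in electronic energy above the minimum at the reactant end of the path at B3LYP-D3(BJ)/def2-SVP in the gas phase lies 13.8 kcal/mol over the calculated value.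

Do C4-N5 and N9-C6 change one after the other? The blind forecast that C4-N5 would change before N9-C6 along the path does not hold: along the path C4-N5 and N9-C6 change together. Then, at C4-N5 and N9-C6, at 100% of the stretch of the path in which the bonds change the electronic energy at B3LYP-D3(BJ)/def2-SVP in the gas phase is 44.3 kcal/mol below the minimum at the reactant end of the path, with C4-N5 at 2.44 Å (bond order 0.05), N9-C6 at 2.47 Å (0.05). The point at 100% of that stretch is not the path's end: its energy stands 17.6 kcal/mol above the minimum at the product end of the path. The step comes with a reaction energy of -61.9 kcal/mol in electronic energy between the minima at the two ends of the path at B3LYP-D3(BJ)/def2-SVP in the gas phase.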